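You asked which bonds change in this cobalt complex: `[CoH:5]<-1(<-[C-]#[O+])(<-[P:3](C)(C)C)(<-[CH:2]([C@@]2(C)CC[C@H](C3CO[C@@H](C(C)(O)C)CC=3)C[C@@H]2C(C)=C)=[CH2:4]1)<-[C-:1]#[O+]>>[Co:5](<-[C-:1]#[O+])(<-[P:3](C)(C)C)(<-[C-]#[O+])[CH2:4][CH2:2][C@@]1([C@@H](C(C)=C)C[C@H](CC1)C1CO[C@H](CC=1)C(C)(O)C)C`. C2-H5 forms, and Co5-H5 and Co5-C2 pass into an agostic contact. The step is a hydride shift from cobalt to the inner carbon of a bound alkene. An arrow in the drawing marks a ligand atom that lends electrons to the metal, and neighbouring carbons with arrows are held side-on as one unit. The energies and coordinates were obtained with a neural network potential named OrbMol v2; OrbMol v2 was fitted to ωB97M-V/def2-TZVPD, and a small network trained at that level on like steps corrected both geometries and energies. The ligands on Co5 at the start include trimethylphosphine and two carbon monoxide ligands. H5 sits on Co5 as the hydride, and the alkene C2-C4 lies side-on to the metal. C2 carries a quaternary cyclohexane carbon that also holds a methyl group, and the same ring bears an isopropenyl group and a dihydropyran with a hydroxyisopropyl group.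

The forecaster was given the drawing, the kind of step, the method and a note on the starting form, but no number. The forecaster read the metal as crowded but electronically comfortable, with the carbon monoxide ligands draining density from H5 and the phosphine beside it pushing some back. It reasoned that a hydrogen shift on a first-row metal hydride starts out cheap. It then added cost, judging that the alkene had to turn into line with the Co5-H5 bond and give up some back-donation at the transition state. It also expected congestion around C2 to hinder the approach of H5 a little, while reasoning that this substituted carbon could carry developing positive character and partly offset the hindrance. It judged the product an unsaturated alkyl, probably held by an agostic contact, and the step near thermoneutral or mildly uphill. From this it expected a modest barrier, with H5 still almost bound to cobalt at the transition state and C2-H5 still long.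

Numbers mean gas-phase electronic energy, counted from the first minimum. The calculation gives a saddle point 8.8 kcal/mol above the start. A single starting conformer stands behind the barrier. The guess for the barrier, 10.0 kcal/mol, proved 1.2 kcal/mol too high. The end minus the start is -0.6 kcal/mol, too little to call one the lower.

Now follow H5 on its way from metal to carbon. At the top of the barrier Co5-H5 comes to 1.49 Å; it is 1.46 Å in the starting form and 1.72 Å in the final form. The guess of 1.51 Å for Co5-H5 at the transition state proved 0.02 Å too long. At the top of the barrier C2-H5 is 1.71 Å, in the final form 1.17 Å. On C2-H5 in the transition structure the forecaster named 1.70 Å, which is 0.01 Å too short. In the starting form Co5-C2 is 2.09 Å, at the top of the barrier 2.12 Å, in the final form 2.20 Å. Though it is not drawn, at the end H5 and C2 are still held by Co5, an agostic contact.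

Next come the alkene carbons and the remaining ligands. C2-C4 stands at 1.41 Å at the top of the barrier, against 1.40 Å in the starting form and 1.50 Å in the final form. Co5-C4 runs from 2.05 Å at the top of the barrier to 1.96 Å in the final form. At the top of the barrier Co5-P3 measures 2.20 Å; it is 2.15 Å in the starting form and 2.22 Å in the final form. Co5-C1 goes from 1.80 Å through 1.77 Å at the top of the barrier to 1.75 Å. At the start the alkene lies across the line from Co5 to H5, and at the transition state it is still partly turned. On Co5, P3 starts beside H5, and at the end it still stands beside H5.

The electronic energies hold no zero-point energy, and a hydrogen moves in this step. The complex was taken as a singlet throughout. One arrangement of the ligands was computed. No other reactive group of the molecule was tried. The earlier and later steps of the cycle were left out. The calculation did not choose which carbon ends on cobalt; the drawing set it.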